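The forecaster in this case could see the drawn structures of one step and the list of bonds that change, and it could see no number from the calculation. The step, as drawn, is `C1[C@H]2[C@H]([C@]3(C[C@@H]4C=C(C(C)C)[C@@]3(C(=O)O)[C@@]41/[C:8]([O:2][CH2:5][CH:3]=[CH2:1])=[CH:7]/CC(C)C)C=O)CC[C@H]2C>>CC(C[C@H:7]([C:8](=[O:2])[C@@]12[C@@H]3C[C@@](C=O)([C@]1(C(C(C)C)=C3)C(O)=O)[C@H]1[C@H](C2)[C@H](C)CC1)[CH2:1][CH:3]=[CH2:5])C`. As drawn, the step is a Claisen rearrangement of an allyl enol ether.

In the reactant, O2 is bonded to C8 and to C5, a double bond joins C7 and C8, and another joins C1 and C3. The polycyclic frame on C8 also carries an aldehyde group and a carboxylic acid group, and neither appears among the changing bonds. In the product, C1-C7 forms and C5-O2 breaks. C8-C7 becomes a single bond and O2-C8 becomes double; C1-C3 falls to a single bond and C3-C5 becomes double.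

The forecaster reasoned outward from the unsubstituted parent and weighed what the substituents should add. It thought that the ring carbon on C8 should help by stabilising a polarised fragment. The forecaster expected some further help as C8 moved toward a ketone carbon. A new tertiary centre at C7 beside the carbonyl should cost some energy in return. The forecaster judged that the aldehyde and acid groups would have no direct part in the step. It concluded that the net result would be an acceleration over the parent. For the transition state, the forecaster reasoned that the groups at C8 should favour dissociative character, so C5-O2 would stretch somewhat beyond its length in the parent. The forecaster expected C1-C7 to stay long, since the substituted C7 terminus should resist close approach.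

The energies come next. Barriers count from the path's first minimum, as gas-phase electronic energy, unless said otherwise. The neural network potential OrbMol v2 supplied the energies and geometries. For this step the calculation returns a barrier that comes to 29.4 kcal/mol. The blind guess of 26.0 kcal/mol for the barrier turned out 3.4 kcal/mol too low. The step as a whole carries a -24.6 kcal/mol reaction energy from the first minimum to the last. The barrier belongs to a single initial conformer.

How far have the bonds changed at the transition state? The bond orders are of Wiberg's kind, computed with GFN2-xTB. The two bonds drawn as forming and breaking come out with a C1-C7 bond order of 0.33 in the transition structure and a C5-O2 bond order of 0.46. At C8 the same structure has a C8-C7 bond order of 1.45 and an O2-C8 bond order of 1.37. On the allyl side, C3 carries a C3-C5 bond order of 1.38 and a C1-C3 bond order of 1.54.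

The lengths of the two drawn bonds complete the description. For the forming bond, the computation shows C1-C7 of length 1.55 Å at the product end of the path and C1-C7 measuring 2.24 Å at the transition state. The forecast of 2.38 Å for C1-C7 ended up 0.14 Å too long. The breaking bond appears with C5-O2 measuring 1.43 Å at the path's start and C5-O2 measuring 1.88 Å in the transition structure. The forecast of 1.99 Å for C5-O2 proved 0.11 Å too long. The potential was fitted to ωB97M-V with def2-TZVPD. To agree with DFT on steps of this kind, the energy of the saddle point was lowered by three tenths of a kcal/mol.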